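What happens to the atoms in this step, and how high is its barrier?

Start with the drawing, and with what sits on or next to the reacting atoms: `Br[C:4]#[N+:3][O-:7].COC(=O)[C:6](CO)=[CH2:9]>>COC(=O)[C@@:6]1(CO)[C:4](Br)=[N:3][O:7][CH2:9]1`. As drawn, from left to right, this step is a 1,3-dipolar cycloaddition of a nitrile oxide to an alkene.

On the left stands the bromonitrile oxide `[O-:7][N+:3]#[C:4]Br`. A bromine atom sits on C4, C4 is triple-bonded to N3, and N3 is bonded to O7. N3 carries a formal positive charge and O7 a formal negative one. Its partner is the alkene `[CH2:9]=[C:6](CO)C(=O)OC`, in which C6 bears a methyl ester group and a hydroxymethyl group and is double-bonded to C9, a methylene end.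

Two bonds form: C4-C6 and O7-C9. C6-C9 drops to a single bond. C4-N3 is a triple bond on the left of the drawing and a double bond on the right. The product `COC(=O)[C@:6]1(CO)[CH2:9][O:7][N:3]=[C:4]1Br` holds a five-membered ring of C6, C4, N3, O7 and C9, and it carries neither of the formal charges. C6 now bears four different groups, and the drawing gives it one configuration.

Nothing was optimised in a solvent model: the gas-phase geometries are kept, and the energy in such a model is computed on them as they are; the level is B3LYP-D3(BJ)/def2-SVP throughout, and the kind of energy is electronic; each barrier stands above the separated molecules. This step's barrier is 2.7 kcal/mol in the gas phase and 5.2 kcal/mol in a conductor-like polarizable continuum model of acetonitrile: the change of medium shifts the barrier by +2.5 kcal/mol. Looking at all 1,540 counted steps of this class, the barrier shifts by a median of +1.6 kcal/mol, in eight of ten steps by +0.8 kcal/mol to +3.0 kcal/mol; this step, itself counted, lies within that span. As for a further step of this class, add 1.6 kcal/mol to the value in the gas phase, and the result estimates that step's barrier in the conductor-like model of acetonitrile, plus or minus 1.4 kcal/mol, the span's greatest distance from the median; the margin speaks of the shift alone and leaves open whether the continuum model is right; more than half of the median shift is margin here (1.4 kcal/mol of 1.6 kcal/mol): the direction carries to a further step, the size much less so. Worked through for this step, 2.7 kcal/mol plus 1.6 kcal/mol equals 4.3 kcal/mol, while the conductor-like model of acetonitrile gives 5.2 kcal/mol; the two lie 0.9 kcal/mol apart, inside the margin; the barrier in the gas phase, left as it is, lies 2.5 kcal/mol from the value computed in the conductor-like model of acetonitrile.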